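Which way round does this selenium-bearing alkene add to a dipole with a phenyl group at one end, and how high are the barriers?

Let us begin with what the drawings show. On one side stands `C[C:4]#[N+:8][N-:3]c1ccccc1`. Its chain of reacting atoms runs C4, N8, N3. C4 carries a methyl group, and a triple bond joins it to N8, the atom with the positive formal charge. N3 has the negative formal charge and carries the phenyl group. On the other side stands `C[Se][CH:2]=[CH2:7]`. Its double bond joins C2 to C7. C2 carries one hydrogen and the methylseleno group, while C7 is a bare methylene end.

Now look at the fork. C4 and N3 are the two ends of the chain, and each must find one carbon of the double bond. That can happen in two ways. One pairing gives `C[C:4]#[N+:8][N-:3]c1ccccc1.C[Se][CH:2]=[CH2:7]>>C[Se][C@@H:2]1[N:3](c2ccccc2)[N:8]=[C:4](C)[CH2:7]1`. Here C4-C7 and N3-C2 form, and this is the substituted carbon at nitrogen path. The other pairing gives `C[C:4]#[N+:8][N-:3]c1ccccc1.C[Se][CH:2]=[CH2:7]>>C[Se][C@@H:2]1[C:4](C)=[N:8][N:3](c2ccccc2)[CH2:7]1`. Here C4-C2 and N3-C7 form, and this is the substituted carbon at carbon path. Either way the product holds a five-membered ring of C2, C7, C4, N8 and N3, and C2-C7 drops to a single bond while C4-N8 drops to a double bond.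

Can the structures alone tell the two apart? The forecaster reasoned that the lone pairs on selenium would push electron density into the double bond and place the largest occupied-orbital coefficient on C7. The forecaster thought that the empty orbital of the dipole would be concentrated on C4. It reasoned that the main interaction should be C4 reaching for C7 and that N3 would be left to close onto C2. It reasoned that the methylseleno group would sit better next to nitrogen than next to the methyl-bearing C4. The forecaster expected that the substituted carbon at nitrogen path would have the lower barrier.

Unless something else is named, an energy here is an electronic energy at ωB97M-V/def2-TZVP on geometries from B3LYP-D3(BJ)/def2-SVP in the gas phase and a barrier is counted from the separated molecules. The blind forecast that the substituted carbon at nitrogen path would have the lower barrier does not hold: the barrier in electronic energy above the separated molecules at ωB97M-V/def2-TZVP//B3LYP-D3(BJ)/def2-SVP in the gas phase on the substituted carbon at carbon path, 4.9 kcal/mol, and that on the substituted carbon at nitrogen path, 4.9 kcal/mol, are about the same.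

To see what lies behind those figures, follow each path to its saddle point, where the five reacting atoms form a ring. Bond orders are Wiberg bond orders in the IAO basis, at B3LYP-D3(BJ)/def2-SVP.

Take the pairing that joins C2 to nitrogen. The optimised structure has 2.26 Å for C4-C7 and 2.68 Å for N3-C2 at the transition state of the substituted carbon at nitrogen path. How far have these two bonds come? C4-C7 has made 26% of its change in bond order, and N3-C2 has made 13% of its change in bond order.

Now take the pairing that joins C2 to C4. Its saddle point has 2.27 Å for C4-C2 and 2.42 Å for N3-C7 at the transition state of the substituted carbon at carbon path. Again we can follow the two new bonds by their order: C4-C2 has made 26% of its change in bond order, and N3-C7 has made 21% of its change in bond order.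

Where along the way do these saddle points lie? The transition state is early in both paths.

Set side by side, how far apart are the two barriers? The barrier in electronic energy above the separated molecules at ωB97M-V/def2-TZVP//B3LYP-D3(BJ)/def2-SVP in the gas phase of the substituted carbon at nitrogen path and that of the substituted carbon at carbon path lie 0.0 kcal/mol apart, which counts as about the same. The substituted carbon at carbon path and the substituted carbon at nitrogen path lie too close to name a winner.

What about the two ring products? The reaction energy in electronic energy between the separate, relaxed molecules of the two sides at ωB97M-V/def2-TZVP//B3LYP-D3(BJ)/def2-SVP in the gas phase on the substituted carbon at carbon path, -70.7 kcal/mol, and that on the substituted carbon at nitrogen path, -70.3 kcal/mol, are about the same.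

Last comes the level that supplied the geometries, where the barrier in electronic energy above the separated molecules at B3LYP-D3(BJ)/def2-SVP in the gas phase on the substituted carbon at nitrogen path, 0.1 kcal/mol, is lower than that on the substituted carbon at carbon path, 1.3 kcal/mol.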